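Student: In `[CH2:4]=[NH+:8][CH2-:1].C[C:7]#[C:5]c1ccccc1>>C[C:7]1=[C:5](c2ccccc2)[CH2:1][NH:8][CH2:4]1`, which bonds change between the two sides, and what does the calculation put on the step?

Tutor: The bonds to be made are C4-C7 and C1-C5. The step drawn here, read from left to right, is a 1,3-dipolar cycloaddition of an azomethine ylide to an alkyne. The left side holds two molecules. The azomethine ylide is a chain of three heavy atoms, C4, N8 and C1. C4 is a methylene end with a double bond to N8. N8 bears one hydrogen and a formal positive charge. C1 is a methylene end with a formal negative charge. The alkyne has its triple bond between C7 and C5, with a methyl group on C7 and a phenyl ring on C5. The right side holds one neutral molecule, a five-membered ring made of C1, N8, C4, C7 and C5. The new C4-C7 bond forms at the carbon with the methyl group, and the new C1-C5 bond forms at the carbon with the phenyl ring. No pair of atoms comes apart in the drawing. C4-N8 drops to a single bond, and C7-C5 drops to a double bond. The formal charges on N8 and C1 are absent on the right.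

Energies, geometries and harmonic frequencies alike come from B3LYP-D3(BJ)/def2-SVP, gas phase; the class is one in which two molecules become one; the two reaction energies told here are taken between the separate, relaxed molecules of the two sides, as the product side's energy less the reactant side's. This step has an electronic reaction energy of -79.6 kcal/mol; with zero-point energy it stands at -73.8 kcal/mol: a correction of +5.8 kcal/mol. The correction is a change in zero-point energy, the energy that every vibration keeps even at absolute zero: one molecule made from two has more vibrations than the two had together. Leaving the class aside and counting all 22,029 computed steps in which two molecules become one, none larger than 28 non-hydrogen atoms, the middle one of the corrections is +4.5 kcal/mol; four in five stay between +3.4 kcal/mol and +5.6 kcal/mol; for a similar step of a class not counted here: add 4.5 kcal/mol to its electronic reaction energy; margin 1.1 kcal/mol. That margin comes from the classes counted, most of them cycloadditions, and holds less often outside them. In this class by itself 482 steps are counted: a median correction of +4.8 kcal/mol, with four in five from +4.2 kcal/mol to +5.8 kcal/mol; this step lies at the upper end of that range. Knowing the class sharpens the estimate: add 4.8 kcal/mol to the electronic reaction energy of a further step to reach the one with zero-point energy, margin 1.0 kcal/mol, that range's farthest reach from its median; both margins are on the correction between the two kinds of energy, neither on the level's own error. On this step, by the count of molecules alone, -79.6 kcal/mol plus 4.5 kcal/mol gives -75.1 kcal/mol, 1.3 kcal/mol from the computed -73.8 kcal/mol: outside the count's margin of 1.1 kcal/mol. The class's rule on this step: -79.6 kcal/mol plus 4.8 kcal/mol gives -74.8 kcal/mol, 1.0 kcal/mol from the computed -73.8 kcal/mol, inside the class's margin of 1.0 kcal/mol; the nearer estimate is the class's.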